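`COC(=O)[C:3]#[N+:4][N-:1]C.C=[C:8]=[CH2:6]`

C3-C8 and N1-C6 are the bonds to make, and they can be read from `COC(=O)[C:3]#[N+:4][N-:1]C.C=[C:8]=[CH2:6]>>C=[C:8]1[C:3](C(=O)OC)=[N:4][N:1](C)[CH2:6]1`. The step drawn here, read from left to right, is a 1,3-dipolar cycloaddition of a nitrile imine to an alkene.

Take the left-hand partner, `C[N-:1][N+:4]#[C:3]C(=O)OC`, as a chain of three atoms: C3, then N4, then N1. C3 carries a methyl ester group and is joined to N4 by a triple bond. N4 has a formal positive charge. N1, bonded to N4, has a formal negative charge and carries a methyl group.

The other partner is allene, `C=[C:8]=[CH2:6]`. Its central carbon, C8, bears no hydrogen and has a double bond to each of two methylene ends. C6 is one of these ends and carries two hydrogens. The double bond from C8 to the unlabelled methylene carbon is drawn unchanged on both sides of the reaction, and the C8-C6 double bond is the one that reacts.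

Now the changes. C3 gains C8 as a new partner, and N1 gains C6. The two ends of the chain are thereby joined to the two carbons of one double bond. No bond breaks outright: C3-N4 is a triple bond on the left and a double bond on the right, and C8-C6 drops to a single bond. At the saddle point the reacting atoms form a ring of five atoms.

The product, `C=[C:8]1[CH2:6][N:1](C)[N:4]=[C:3]1C(=O)OC`, has one new ring of five atoms, with no formal charge left on N1 or N4. The ester group stands on C3, the methyl group on N1, and a methylene group is attached to C8 by a double bond outside the ring.

Counted from the separated molecules; in this class two molecules meet at the saddle point; all at B3LYP-D3(BJ)/def2-SVP, geometries and harmonic frequencies too, as ideal gases at 298.15 K and 1 atm each. From electronic to Gibbs free energy a barrier adds three changes: zero-point energy, thermal enthalpy, and entropy times minus the temperature. 6.1 kcal/mol in electronic energy, 19.0 kcal/mol in free energy: a correction of +12.9 kcal/mol. The entropy term alone comes to +12.3 kcal/mol: at the saddle point two molecules move as one unit, and free motion has turned into vibration. 176 reactions counted for the class: a median correction of +13.2 kcal/mol, four in five between +12.5 kcal/mol and +14.3 kcal/mol; here it lies inside that range. Adding 13.2 kcal/mol to the electronic barrier of each of these reactions gave the one in free energy to within 1.1 kcal/mol in at least four cases in five: the margin to keep. Here: 6.1 kcal/mol plus 13.2 kcal/mol makes 19.3 kcal/mol, against 19.0 kcal/mol computed: 0.3 kcal/mol apart, inside the margin.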